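A dimethylsilyl group on oxygen and a difluoromethyl group on nitrogen stand at the two ends of the reaction `C[SiH:1](C)[O:8]/[CH:5]=[CH:3]\[CH:6]=[N:7]\C(F)F>>C[SiH:1](C)[N:7](C(F)F)/[CH:6]=[CH:3]\[CH:5]=[O:8]`. As drawn, from left to right, this step is a 1,5-shift of a silyl group from oxygen to nitrogen. The reactant is an open chain with no charge as drawn. Si1 bears two methyl groups and one hydrogen, and its remaining bond goes to O8. O8 is joined by a single bond to C5. C5 bears one hydrogen and a double bond to C3. C3 bears one hydrogen and a single bond to C6. C6 bears one hydrogen and a double bond to N7, so C6 and N7 form an imine unit. N7 carries the difluoromethyl group, whose carbon holds two fluorines and one hydrogen. As drawn, O8 and C6 stand on the same side of the double bond between C5 and C3, and the difluoromethyl group stands opposite C3 across the double bond between C6 and N7. Six bonds change. Two of them are bonds to silicon: N7-Si1 forms and O8-Si1 breaks. In the same step, the four bonds of the chain between O8 and N7 change their order: C5-O8 rises to a double bond, C3-C5 drops to a single bond, C6-C3 rises to a double bond, and N7-C6 drops to a single bond. New in the product are a nitrogen with three single bonds, to Si1, C6 and the difluoromethyl carbon, and an aldehyde end at C5, which bears one hydrogen and a double bond to O8. As drawn, N7 and C5 stand on the same side of the double bond between C6 and C3. Counted from the reactant at its lowest located minimum; in this class one molecule passes through the saddle point; all at B3LYP-D3(BJ)/def2-SVP in the gas phase, the geometries and harmonic frequencies too. Zero-point energy is what a molecule's vibrations keep at absolute zero; a barrier takes in its change from starting point to saddle point. This reaction's barrier: 6.1 kcal/mol in electronic energy, 6.5 kcal/mol with zero-point energy; the correction is +0.4 kcal/mol. 46 reactions counted for the class: a median correction of +0.5 kcal/mol, four in five between +0.3 kcal/mol and +0.9 kcal/mol. Adding 0.5 kcal/mol to the electronic barrier of each of these reactions gave the one with zero-point energy to within 0.4 kcal/mol in at least four cases in five: the margin to keep. For this reaction the sum is 6.6 kcal/mol, the computed barrier 6.5 kcal/mol: a gap of 0.1 kcal/mol, inside the margin.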